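Which bonds change in the step `Brc1ccc([C:1]#[CH:3])cc1.C[B:6](C)[Cl:2]>>C[B:6](C)/[CH:3]=[C:1](/c1ccc(Br)cc1)[Cl:2]`, and what barrier does the calculation give for it? The alkyne `Brc1ccc([C:1]#[CH:3])cc1` is terminal: C3 carries a hydrogen, and C1 carries a phenyl ring with a bromine atom para to the alkyne. The borane `C[B:6](C)[Cl:2]` has three groups on B6: two methyl groups and Cl2. As drawn, from left to right, this step is a haloboration of an alkyne, boron and the halogen adding to one side over four centres. Two bonds form, C3-B6 and C1-Cl2, and one breaks, B6-Cl2, as Cl2 passes from boron to C1. C3-C1 drops from a triple to a double bond. The product `C[B:6](C)/[CH:3]=[C:1](/c1ccc(Br)cc1)[Cl:2]` is an alkenylborane: C3 bears the dimethylboryl group and a hydrogen, while C1 bears Cl2 and the aryl ring. Across the new double bond, B6 and Cl2 are drawn cis, and the aryl ring is trans to B6. One level serves throughout, B3LYP-D3(BJ)/def2-SVP, and the energies are electronic; the structures are the gas-phase ones throughout, and a solvent model is laid on them in single-point calculations; each barrier stands above the separated molecules. In the gas phase this step's barrier is 11.1 kcal/mol; in a conductor-like polarizable continuum model of acetonitrile it is 8.8 kcal/mol: a change of -2.3 kcal/mol. In the class as counted, 56 steps, the same change of medium shifts the barrier by -3.3 kcal/mol in the median, and by -5.6 kcal/mol to -1.0 kcal/mol in eight of ten; this step belongs to those counted and lies within that span. As for a further step of this class, the barrier in the gas phase less 3.3 kcal/mol serves as the estimate of the one in the conductor-like model of acetonitrile, in most cases within 2.3 kcal/mol, the span's greatest distance from the median; the margin is as wide as the shift scatters in the class and says nothing of a model's accuracy; at 2.3 kcal/mol the margin is over half of the median's 3.3 kcal/mol: the rule says which way the barrier shifts rather than how far. For the step at hand, 11.1 kcal/mol less 3.3 kcal/mol gives 7.8 kcal/mol, beside 8.8 kcal/mol computed in the conductor-like model of acetonitrile; the gap, 1.0 kcal/mol, lies inside the margin; had nothing been taken off, 2.3 kcal/mol would lie between the two.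

How often such an estimate holds was counted on some computed cases of the class; for further cases it may hold less often.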